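In `O=C1CC[N+:8](=[CH2:6])[N-:7]1` the methylene carbon C6 is doubly bonded to the positively charged N8, and N8 is joined to the negatively charged N7, which stands next to the ring carbonyl. In `COC(=O)O[CH:9]=[CH2:1]` the alkene carbon C9 bears the methoxycarbonyloxy group, and C1 is a methylene end. The step as drawn is `O=C1CC[N+:8](=[CH2:6])[N-:7]1.COC(=O)O[CH:9]=[CH2:1]>>COC(=O)O[C@H:9]1[CH2:6][N:8]2CCC(=O)[N:7]2[CH2:1]1`. As drawn, from left to right, this step is a 1,3-dipolar cycloaddition of an azomethine imine to an alkene. C6-C9 forms, N7-C1 forms, C6-N8 drops to a single bond and C9-C1 drops to a single bond. The product holds two fused five-membered rings.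

The forecaster reasoned that the carbonyl next to N7 would take up that atom's negative charge, and it judged the dipole tame. The forecaster reasoned that the oxygen on C9 would activate the alkene only modestly. It inferred its barrier from these two points. It reasoned that trading two pi bonds for two new single bonds should release much energy, while it expected the lost delocalisation of the dipole and the new bicyclic framework to take some of that back.

From here on, energies are given in electronic energy at ωB97M-V/def2-TZVP//B3LYP-D3(BJ)/def2-SVP in the gas phase and a barrier is counted from the separated molecules, unless something else is named. The calculation places the saddle point at a barrier of 10.1 kcal/mol in electronic energy above the separated molecules at ωB97M-V/def2-TZVP//B3LYP-D3(BJ)/def2-SVP in the gas phase. The blind forecast of 16.0 kcal/mol for the barrier in electronic energy above the separated molecules at ωB97M-V/def2-TZVP//B3LYP-D3(BJ)/def2-SVP in the gas phase turned out 5.9 kcal/mol too high.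

The next kind of energy brings a barrier of 11.7 kcal/mol in electronic energy with zero-point energy above the separated molecules at ωB97M-V/def2-TZVP//B3LYP-D3(BJ)/def2-SVP in the gas phase. Enthalpy gives a barrier of 11.0 kcal/mol in enthalpy above the separated molecules at ωB97M-V/def2-TZVP//B3LYP-D3(BJ)/def2-SVP in the gas phase.

The free energy of activation is the Gibbs energy of the saddle point, with its vibrational, rotational and translational terms, minus that of the reference state. The harmonic treatment yields a barrier of 25.4 kcal/mol in free energy (harmonic, 1 atm) above the separated molecules at ωB97M-V/def2-TZVP//B3LYP-D3(BJ)/def2-SVP in the gas phase. Its counterpart for the other standard state is a barrier of 23.5 kcal/mol in free energy (harmonic, 1 M) above the separated molecules at ωB97M-V/def2-TZVP//B3LYP-D3(BJ)/def2-SVP in the gas phase. Treating the low modes separately leads to a barrier of 25.9 kcal/mol in free energy (low modes after Grimme, 1 atm) above the separated molecules at ωB97M-V/def2-TZVP//B3LYP-D3(BJ)/def2-SVP in the gas phase. With both changes in place, the calculation arrives at a barrier of 24.0 kcal/mol in free energy (low modes after Grimme, 1 M) above the separated molecules at ωB97M-V/def2-TZVP//B3LYP-D3(BJ)/def2-SVP in the gas phase.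

A second starting point for the count brings a barrier of 17.2 kcal/mol in electronic energy above the complex of the two partners at ωB97M-V/def2-TZVP//B3LYP-D3(BJ)/def2-SVP in the gas phase. The same zero yields a barrier of 19.7 kcal/mol in free energy (low modes after Grimme, 1 M) above the complex of the two partners at ωB97M-V/def2-TZVP//B3LYP-D3(BJ)/def2-SVP in the gas phase. Counted from the complex of the two partners the barrier in electronic energy at B3LYP-D3(BJ)/def2-SVP in the gas phase is 9.8 kcal/mol higher than counted from the separated molecules. The depth of the complex is no sharp number here: in a double-zeta basis close partners borrow each other's basis functions, and that lowers both the complex and the transition state by a few kcal/mol against the separated molecules.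

The step ends with a reaction energy that comes to -38.4 kcal/mol in electronic energy between the minima at the two ends of the path at ωB97M-V/def2-TZVP//B3LYP-D3(BJ)/def2-SVP in the gas phase. The geometry calculation has a reaction energy that comes to -33.0 kcal/mol in electronic energy between the minima at the two ends of the path at B3LYP-D3(BJ)/def2-SVP in the gas phase. The relaxed molecules show a reaction energy that comes to -45.5 kcal/mol in electronic energy between the separate, relaxed molecules of the two sides at ωB97M-V/def2-TZVP//B3LYP-D3(BJ)/def2-SVP in the gas phase. The blind forecast of -36.0 kcal/mol for the reaction energy in electronic energy between the separate, relaxed molecules of the two sides at ωB97M-V/def2-TZVP//B3LYP-D3(BJ)/def2-SVP in the gas phase turned out 9.5 kcal/mol too high.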